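`CCC(=O)c1cc[c:8]([O:9][C:7](SC)=[S:3])cc1>>CCC(=O)c1cc[c:8]([S:3][C:7](SC)=[O:9])cc1`

`CS[C:7](=[S:3])[O:9][c:8]1ccccc1>>CS[C:7]([S:3][c:8]1ccccc1)=[O:9]`

As drawn, from left to right, either reaction is a 1,3 shift of an aryl group from oxygen to sulfur in O-aryl thiono compounds.

Both reactions share one reacting unit. A benzene ring carbon, C8, is bonded to the oxygen O9; O9 is bonded to the thiocarbonyl carbon C7; and C7 carries the doubly bonded sulfur S3 as well as a methylthio group. This methylthio group stays on C7 from reactant to product. Each reactant is therefore a dithiocarbonate ester with its aryl group on oxygen. In both reactions C8-S3 forms and C8-O9 breaks, so the aryl group ends up on S3. As drawn, O9-C7 rises to a double bond and C7-S3 drops to a single bond.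

The two reactions differ in one group, on the ring carbon para to C8. The propanoyl member carries a propanoyl group there, attached through its ketone carbonyl carbon, and the hydrogen member carries a hydrogen atom. This position is three ring bonds from C8. It is therefore neither a reacting atom nor a neighbour of one, and the propanoyl group gains or loses no bond as drawn. The reactant of the hydrogen member has a plain phenyl group on O9. In each product C7 is a carbonyl carbon, doubly bonded to O9 and singly bonded to S3 and to the methylthio sulfur. S3 bears a phenyl ring with the propanoyl group para to C8 in the propanoyl member and a plain phenyl group in the hydrogen member.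

The two barriers have the same kind of zero: the reactant at its lowest located minimum; the energies at both levels rest on the geometries optimised at B3LYP-D3(BJ)/def2-SVP; all barriers here are electronic energies in the gas phase; a gap is called only where it is larger than 1.0 kcal/mol.

At B3LYP-D3(BJ)/def2-SVP the barrier is 38.5 kcal/mol for the propanoyl member and 40.4 kcal/mol for the hydrogen member, a gap of 1.9 kcal/mol with the propanoyl member as the lower.

The barriers at B3LYP-D3(BJ)/def2-TZVP are 36.2 kcal/mol for the propanoyl member and 38.1 kcal/mol for the hydrogen member; between the two lies a gap of 1.9 kcal/mol, the propanoyl member being the lower.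

With the change of level the propanoyl member's barrier moves by -2.3 kcal/mol and the hydrogen member's by -2.3 kcal/mol: taken as the hydrogen member's barrier less the propanoyl member's, the gap is +1.9 kcal/mol before the change and after, the same to the tenth.

Among 160 counted pairs that 145 reactions of the class form, the sizes of the moves have these medians: 2.2 kcal/mol for a barrier, 0.1 kcal/mol for a gap; for eight of ten gaps the move is 0.3 kcal/mol or less; 41 of the pairs have a gap that is called at B3LYP-D3(BJ)/def2-SVP: at B3LYP-D3(BJ)/def2-TZVP the order is kept in 37 of these, turned round in none and too close to call in 4; this pair is one of those counted.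

Turning to a further pair of the class, what the gap is at B3LYP-D3(BJ)/def2-SVP serves as the estimate at B3LYP-D3(BJ)/def2-TZVP, and eight of ten stay within 0.3 kcal/mol of that; the barriers themselves move at least twice as far: 2.2 kcal/mol in the median against 0.1 kcal/mol; how true either level is lies outside these numbers.

This pair's own move of the gap, 0.0 kcal/mol, lies within the 0.3 kcal/mol that covers eight cases of ten; the propanoyl member has the lower barrier at B3LYP-D3(BJ)/def2-SVP and at B3LYP-D3(BJ)/def2-TZVP alike: the order holds.

How often such an estimate holds was counted on some computed cases of the class; for further cases it may hold less often.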